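`C[CH:5]=[O:9].C=[C:6]=[O:7]`

Two bonds have to be made: C5-O7 forms and O9-C6 forms. No bond is cut outright. I start from `C[CH:5]=[O:9]` and `C=[C:6]=[O:7]`. The aldehyde carries its carbonyl group as C5 and O9. The ketene carries its carbonyl end as C6 and O7, and C6 also holds the methylene group. In the product `C=[C:6]1[O:7][CH:5](C)[O:9]1` these atoms alternate around a ring: C6, O7, C5, O9, back to C6. I check the drawing. C5-O9 drops to a single bond. C6-O7 drops to a single bond. The methylene group stays double-bonded to C6, outside the ring. The methyl group stays on C5. Good, the bookkeeping closes.

At the saddle point the reacting atoms form a ring of four atoms. That saddle point, and the minima on both sides of it, were optimised at B3LYP-D3(BJ)/def2-SVP. Every other level is a single point on those geometries.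

Now I need an energy, and I fix the convention: barriers are counted from the separated molecules; unless something else is named they are given in electronic energy, in the gas phase, at B3LYP-D3(BJ)/def2-SVP.

What is open? How high is the barrier for this step? And by how much does the number differ once I leave the geometry's own level?

I take the shifts before the barriers, one level after the other. For the one level, in electronic energy in the gas phase, the change from B3LYP-D3(BJ)/def2-SVP to M06-2X/def2-TZVP//B3LYP-D3(BJ)/def2-SVP raises the barrier, counted from the separated molecules, by 4.4 kcal/mol. For the other, in electronic energy in the gas phase, the change from B3LYP-D3(BJ)/def2-SVP to ωB97M-V/def2-TZVP//B3LYP-D3(BJ)/def2-SVP raises the barrier, counted from the separated molecules, by 3.4 kcal/mol.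

Then the barriers themselves, in the same order of levels. The geometry's own level gives a barrier in electronic energy above the separated molecules at B3LYP-D3(BJ)/def2-SVP in the gas phase that comes to 35.7 kcal/mol. Next I note a barrier in electronic energy above the separated molecules at M06-2X/def2-TZVP//B3LYP-D3(BJ)/def2-SVP in the gas phase that comes to 40.1 kcal/mol. The remaining single point yields a barrier in electronic energy above the separated molecules at ωB97M-V/def2-TZVP//B3LYP-D3(BJ)/def2-SVP in the gas phase that comes to 39.1 kcal/mol.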